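`Fc1ccccc1[C:7]#[N+:4][S-:8].CS[C:1]#[CH:3]`

C7-C1 and S8-C3 are the bonds to look for in this drawing: `Fc1ccccc1[C:7]#[N+:4][S-:8].CS[C:1]#[CH:3]>>CS[c:1]1[c:7](-c2ccccc2F)[n:4][s:8][cH:3]1`. As drawn, from left to right, this step is a 1,3-dipolar cycloaddition of a nitrile sulfide to an alkyne. The left-hand molecule is a nitrile sulfide, a chain of C7, N4 and S8 with a triple bond C7-N4, a formal plus charge on N4 and a formal minus charge on S8. C7 carries a phenyl ring with a fluorine on the carbon next to the point of attachment. The other molecule is a terminal alkyne with a triple bond C1-C3. C1 carries the sulfur of a methylsulfanyl group, and C3 carries one hydrogen. The product is a neutral isothiazole, a five-membered ring of three carbons, one nitrogen and one sulfur. C7-C1 is a new bond, joining the aryl-bearing carbon to the alkyne carbon with the methylsulfanyl group. S8-C3 is a new bond, joining the sulfur end of the nitrile sulfide to the alkyne carbon with the hydrogen. No bond is gone outright: C7-N4 and C1-C3 are triple on the left and ring bonds on the right. In the product, the fluorinated aryl group on C7 and the methylsulfanyl group on C1 stand on neighbouring ring atoms, and C3 with its hydrogen stands next to S8. The geometries come from B3LYP-D3(BJ)/def2-SVP and stay the same at both levels; reaction energies are differences between the separate, relaxed molecules of the two sides; all energies are electronic energies in the gas phase. For this step the calculation gives a reaction energy of -78.5 kcal/mol at B3LYP-D3(BJ)/def2-SVP and of -75.2 kcal/mol at B3LYP-D3(BJ)/def2-TZVP: the reaction energy shifts by +3.3 kcal/mol. Within the class, over 396 counted steps, the median shift is +3.0 kcal/mol, with eight of ten between +1.8 kcal/mol and +4.3 kcal/mol; this step, one of those counted, lies inside that span. On a further step of the class, the reaction energy at B3LYP-D3(BJ)/def2-TZVP is estimated as the one at B3LYP-D3(BJ)/def2-SVP plus 3.0 kcal/mol, usually to within 1.3 kcal/mol (how far that span reaches from its median); the margin tells how well the one level can stand in for the other in this class, not how accurate either is. Worked on this step, -78.5 kcal/mol plus 3.0 kcal/mol makes -75.5 kcal/mol; at B3LYP-D3(BJ)/def2-TZVP the calculation gives -75.2 kcal/mol, 0.3 kcal/mol away, inside the margin.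

How often such an estimate holds was counted on some computed cases of the class; for further cases it may hold less often.

With the geometries unchanged, a better level, ωB97M-V/def2-TZVP, gives this step a reaction energy of -85.7 kcal/mol.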